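Which bonds have to be made and which broken in `CC(C)[C:4]#[CH:1].Cl[B:9](Cl)[Cl:3]>>CC(C)/[C:4](=[CH:1]/[B:9](Cl)Cl)[Cl:3]`?

Two bonds have to be made, C1-B9 and C4-Cl3, and one has to be broken, B9-Cl3. As drawn, from left to right, this step is a haloboration of an alkyne, boron and the halogen adding to one side over four centres. On the left stand two molecules. The alkyne `[CH:1]#[C:4]C(C)C` ends in C1, which carries a hydrogen, while C4, the other carbon of the triple bond, carries an isopropyl group. Boron trichloride `Cl[B:9](Cl)[Cl:3]` has three chlorines on B9, and Cl3 is one of them. On the right stands one molecule, the alkenylborane `CC(C)/[C:4]([Cl:3])=[CH:1]/[B:9](Cl)Cl`. In this product C1-C4 is a double bond. B9 there has two chlorines and C1 as its three neighbours. As drawn, B9 and Cl3 stand on the same side of that double bond, and the hydrogen on C1 shares the other side with the isopropyl group on C4.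

Each reaction energy is taken between the separate, relaxed molecules of the two sides; the energies are electronic, in the gas phase; one set of geometries, optimised at B3LYP-D3(BJ)/def2-SVP, serves both levels. From M06-2X/def2-TZVP to ωB97M-V/def2-TZVP this step's reaction energy goes from -19.0 kcal/mol to -20.1 kcal/mol: a shift of -1.1 kcal/mol. For this class (62 counted steps), shifts run from -1.7 kcal/mol to -0.5 kcal/mol in eight cases of ten, with a median of -1.2 kcal/mol; among those counted, this step lies inside that span. For a further step of this class, the class's rule gives that step's reaction energy at ωB97M-V/def2-TZVP as the one at M06-2X/def2-TZVP less 1.2 kcal/mol, allowing 0.7 kcal/mol (how far that span reaches from its median); it is the shift's spread that the margin measures: how near either level comes to the true value is another matter. Applied to this step, the rule turns -19.0 kcal/mol into -20.2 kcal/mol (less 1.2 kcal/mol); at ωB97M-V/def2-TZVP the calculation gives -20.1 kcal/mol; the two values lie 0.1 kcal/mol apart, inside the margin.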